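`COC(=O)[C:2]1=[CH:4][C@H:3]2[CH2:9][CH2:11][C@@H:7]1[C:6](C#N)=[C:10]2C#N`

Two bonds have to break: C3-C9 and C7-C11. No new bond has to form between atoms that start unbonded. I write the step out so that every atom stays in view: `COC(=O)[C:2]1=[CH:4][C@H:3]2[CH2:9][CH2:11][C@@H:7]1[C:6](C#N)=[C:10]2C#N>>COC(=O)[c:2]1[cH:4][cH:3][c:10](C#N)[c:6](C#N)[cH:7]1.[CH2:9]=[CH2:11]`.

Now I read the left side. C9 and C11 are bonded to each other, and they make a bridge from C3 to C7. C3 also carries C4 and C10. C7 also carries C2 and C6. C3 and C7 each hold one hydrogen, and C4 holds one too. C2 and C4 share one double bond. C6 and C10 share the other. The ester group sits on C2. One cyano group sits on C6, and one sits on C10.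

Now the right side. C9 and C11 leave as `[CH2:9]=[CH2:11]`. C11-C9 rises to a double bond. C2, C3, C4, C6, C7 and C10 remain in `COC(=O)c1ccc(C#N)c(C#N)c1`, with the ester group and both cyano groups still in place. The drawn reactant and the drawn arene each hold a six-membered carbon ring.

The step drawn here, read from left to right, is a retro-Diels-Alder loss of an alkene from a bicyclooctadiene to an arene.

That settles what the drawing can tell me. Three things stay open: how high the climb is, where the transition state stands, and how far the bond changes have come there.

I need energies now, so I fix the terms. Barriers are counted from the minimum at the reactant end of the path; unless something else is named they are given in electronic energy, in the gas phase, at B3LYP-D3(BJ)/def2-SVP. Bond orders come in too. Bond orders are Wiberg bond orders in the IAO basis and charges are IAO charges. Along the path the bonds change in one stage.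

I look at C3-C9 and C7-C11. 1% into the stretch of the path in which the bonds change, the electronic energy at B3LYP-D3(BJ)/def2-SVP in the gas phase stands at 5.9 kcal/mol above the minimum at the reactant end of the path; C3-C9 is 1.70 Å long (bond order 0.89), C7-C11 is 1.65 Å long (0.91).

Where does the transition state lie? The transition state comes at 46% of the stretch of the path in which the bonds change.

How high does the path stand there? The climb comes out as a 30.4 kcal/mol barrier in electronic energy above the minimum at the reactant end of the path at B3LYP-D3(BJ)/def2-SVP in the gas phase. Right beside it I set a 36.3 kcal/mol barrier in electronic energy above the minimum at the reactant end of the path at ωB97M-V/def2-TZVP//B3LYP-D3(BJ)/def2-SVP in the gas phase.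

How far have the bond changes come at the transition state? Judged by how far the bond changes have come at the transition state, 53% on average (under 40% early, over 60% late), the transition state is central; the per cent of the stretch says where it lies on the way, which is another measure.

Then I return to C3 and C7. 73% into the stretch of the path in which the bonds change, the electronic energy at B3LYP-D3(BJ)/def2-SVP in the gas phase stands at 23.0 kcal/mol above the minimum at the reactant end of the path; C3-C9 is 2.41 Å long (bond order 0.15), C7-C11 is 2.36 Å long (0.17). At 73% of that stretch the path is not yet at its end: the energy there lies 22.1 kcal/mol above the minimum at the product end of the path. For the whole step the calculation gives a reaction energy in electronic energy between the minima at the two ends of the path at B3LYP-D3(BJ)/def2-SVP in the gas phase that comes to 0.9 kcal/mol.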